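Notes on the lactone, starting from the drawing. `N#CC[C:8]1=[CH:2][CH2:6][C:1](=O)[O:3][C@H:4]1c1ccccc1` is a six-membered ring made of C8, C2, C6, C1, O3 and C4. C1 is the carbonyl carbon, bonded to the ring oxygen O3 and to the methylene carbon C6. On the other side of O3 sits C4, which carries the phenyl group and one hydrogen. Next to C4 is C8, which carries the cyanomethyl group and holds the ring double bond to C2. C2 has one hydrogen and links on to C6. The other starting structure, `N#CC[C:8]1=[CH:2][CH2:6][C:1](=O)[O:3][C@@H:4]1c1ccccc1`, is the same ring with the opposite mark at C4, its mirror image as drawn.

The reaction as drawn is `N#CC[C:8]1=[CH:2][CH2:6][C:1](=O)[O:3][C@H:4]1c1ccccc1>>N#CC/[C:8]([CH:2]=[CH2:6])=[CH:4]\c1ccccc1.O=[C:1]=[O:3]`. Two bonds break, C6-C1 and C4-O3. O3-C1 rises to a double bond, and C1 leaves with both its oxygens as carbon dioxide. C6-C2 and C8-C4 each rise to a double bond, and C2-C8 drops to a single bond. What stays behind is a diene with the phenyl group on C4 and the cyanomethyl group on C8, `C=C/C(=C/c1ccccc1)CC#N`.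

The fork sits at the new C8-C4 double bond. The Z-alkene path, drawn from the mirror-image ring, goes by `N#CC[C:8]1=[CH:2][CH2:6][C:1](=O)[O:3][C@@H:4]1c1ccccc1>>N#CC/[C:8]([CH:2]=[CH2:6])=[CH:4]/c1ccccc1.O=[C:1]=[O:3]` and ends in `[CH2:6]=[CH:2]/[C:8](=[CH:4]\c1ccccc1)CC#N`. The hand drawn is arbitrary, since either enantiomer of the lactone can take either path. The E-alkene path and the Z-alkene path share one list of bond changes. The geometry across C8-C4 tells them apart.

From the structures alone, one would picture the phenyl group on C4 sitting pseudo-equatorial or pseudo-axial while the two bonds stretch. A pseudo-equatorial phenyl would end up pointing outward, away from C2, and that would give the E-alkene. A pseudo-axial phenyl would end up pointing inward, on the same side as C2, and that would give the Z-alkene. The forecaster reasoned that the inward phenyl would already press against the hydrogen on C2 at the transition state, which is mistaken: in the opening ring that hydrogen points outward, and an inward phenyl faces C6 and its inner hydrogen. It argued that the cyanomethyl group on C8 would not discriminate between the two. The forecaster expected that the E-alkene path would have the lower barrier. The forecaster judged that the gap should be of the size typical of moving an aryl group from an outward to an inward position.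

What follows is electronic energy at ωB97M-V/def2-TZVP on geometries from B3LYP-D3(BJ)/def2-SVP in the gas phase wherever nothing else is named, with each barrier counted from the reactant at its lowest located minimum. The blind forecast that the E-alkene path would have the lower barrier holds: the barrier in electronic energy above the reactant at its lowest located minimum at ωB97M-V/def2-TZVP//B3LYP-D3(BJ)/def2-SVP in the gas phase on the E-alkene path, 42.7 kcal/mol, is lower than that on the Z-alkene path, 49.0 kcal/mol. On the size of the gap, the blind forecast of 3.0 kcal/mol for the gap by which the E-alkene path would lie below the other, both barriers taken in electronic energy above the reactant at its lowest located minimum at ωB97M-V/def2-TZVP//B3LYP-D3(BJ)/def2-SVP in the gas phase, came out 3.3 kcal/mol too small.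

Setting the two saddle points side by side, the E-alkene path is favoured over the Z-alkene path, of the paths computed: the barrier in electronic energy above the reactant at its lowest located minimum at ωB97M-V/def2-TZVP//B3LYP-D3(BJ)/def2-SVP in the gas phase of the E-alkene path lies 6.3 kcal/mol below that of the Z-alkene path.

What do the two transition states look like? The charges are IAO charges and the bond orders are of Wiberg's kind, in the IAO basis, at B3LYP-D3(BJ)/def2-SVP. The transition state is central in both paths. The bonds to compare on each path are C6-C1 and C4-O3. At the E-alkene transition state, C6-C1 is less advanced than C4-O3. On the other side of the fork, at the Z-alkene transition state, C6-C1 is less advanced than C4-O3. For the broader comparison of the two saddle points, the two paths are about the same in the mean share of their change in bond order that the two breaking bonds have made, the charge on C6, the charge on C4, the charge on O3, the charge on C1 and the synchronicity, all at the transition state.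

Now the separated products, each diene with its carbon dioxide: the reaction energy in electronic energy between the separate, relaxed molecules of the two sides at ωB97M-V/def2-TZVP//B3LYP-D3(BJ)/def2-SVP in the gas phase on the E-alkene path, 0.9 kcal/mol, is lower than that on the Z-alkene path, 2.2 kcal/mol.

One last comparison of the two barriers: the barrier in electronic energy above the reactant at its lowest located minimum at B3LYP-D3(BJ)/def2-SVP in the gas phase on the Z-alkene path, 41.0 kcal/mol, is higher than that on the E-alkene path, 35.4 kcal/mol.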